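What has to be made and broken in `Br[C:9]#[N+:3][O-:4].C/[N:7]=[CH:2]/CC(F)(F)F>>C[N:7]1[C:9](Br)=[N:3][O:4][C@@H:2]1CC(F)(F)F`? C9-N7 and O4-C2 are the two bonds to make: C9 of one molecule joins N7 of the other, and O4 joins C2. As drawn, no bond breaks outright. C9-N3 drops to a double bond, and N7-C2 drops to a single bond. O4-N3 is drawn as a single bond on both sides of the arrow, and the drawing shows no change in it.

Which molecules carry these atoms? One is `[O-:4][N+:3]#[C:9]Br`, four heavy atoms joined in a row: bromine, C9, N3 and O4. C9 is joined to N3 by a triple bond, N3 bears a formal positive charge and O4 a formal negative one. The other is `C/[N:7]=[CH:2]/CC(F)(F)F`, an imine, with N7 joined to C2 by a double bond. The product is `CN1C(Br)=NO[C@@H]1CC(F)(F)F`, which bears no formal charge on any atom.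

The step drawn here, read from left to right, is a 1,3-dipolar cycloaddition of a nitrile oxide to an imine.

What sits on the reacting atoms? C9 bears the bromine atom. N7 bears a methyl group. C2 bears one hydrogen and a methylene group, and that methylene group carries a trifluoromethyl group, which places the three fluorine atoms on the carbon two bonds away from C2. N3 and O4 bear no groups of their own: N3 is bonded to C9 and O4, and O4 to N3 alone.

What does the product make of all this? Its ring holds five atoms: N7, C9, N3, O4 and C2. C9 keeps its bromine atom and stays double-bonded to N3, the one double bond in the ring. N7 keeps its methyl group and now stands between C9 and C2. O4 links N3 to C2. C2 has four different neighbours, namely O4, N7, the hydrogen and the methylene group, and is drawn with one defined configuration.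

And at the saddle point? There the reacting atoms form a ring of five atoms, and C9-N7 and O4-C2 both belong to this one step.

Energies are electronic, at B3LYP-D3(BJ)/def2-SVP in the gas phase, counted from the complex of the two partners; how far a bond has come means the share made of its change in Wiberg bond order between the path's two ends. The step has a barrier of 11.4 kcal/mol and a reaction energy of -40.0 kcal/mol. At the saddle point C9-N7 measures 2.05 Å (bond order 0.31) and O4-C2 measures 2.52 Å (bond order 0.14).

At the saddle point the two forming bonds have come 21% of their way on the mean; its class, 43 steps computed alike, has a median of 24%, with eight of ten from 20% to 27%: this step lies at the lower edge of that span, within a point of its end. Cut in two at their median reaction energy, -33.2 kcal/mol, these steps part so: the more downhill half has its saddle points at a median of 23%, the other half at 25%: in this class the bonds have come less far at the saddle points of the more downhill steps; this step is of the more downhill half. Beside two other classes computed alike, from the most downhill on, each with its median reaction energy and the median of how far the bonds have come at its saddle points: 58 steps of the kind a 1,3-dipolar cycloaddition of a nitrile sulfide to a nitrile: -51.9 kcal/mol, 20%; this step's own class, 43 steps: -33.2 kcal/mol, 24%; 88 steps of the kind a loss of carbon dioxide from a 1,3,4-oxadiazol-2(3H)-one to a nitrile imine: +38.3 kcal/mol, 70%. On a next step of this step's class allow for 4 points to either side of the class's median: eight of ten or more of its steps lie within that; less far the more downhill that next step is.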